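What can be read off the drawing before anything is computed? The dipole `[CH2:6]=[N+:7](C)[N-:4]C(C)=O` is the same in both reactions: an acetyl group sits on N4, a methyl group sits on N7, and C6 is a bare methylene end. Its partner is a terminal alkyne, `[CH:3]#[C:1]OC` in the methoxy member and `[CH:3]#[C:1]C` in the methyl member. Two bonds must form, C6-C3 and N4-C1. C3 bears a hydrogen. The one group that differs stands on C1, an atom that itself gains a bond.

What should that group do? The forecaster reasoned that the acetyl group would make the dipole electrophilic at C6. It reasoned that an oxygen on C1 would concentrate the alkyne's filled orbital on C3 and that a methyl would do so only weakly. The forecaster expected C6-C3 to run ahead of N4-C1 and thought positive character would gather on C1. A methoxy oxygen should ease that character through its lone pairs. The forecaster expected the methoxy member to have the lower barrier and guessed a figure for the gap.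

The level is ωB97M-V/def2-TZVP//B3LYP-D3(BJ)/def2-SVP in the gas phase and the energies are given in electronic energy, unless something else is named; a barrier is counted from the separated molecules. Concerning the direction of the effect, the blind forecast that the methoxy member would have the lower barrier holds: the barrier in electronic energy above the separated molecules at ωB97M-V/def2-TZVP//B3LYP-D3(BJ)/def2-SVP in the gas phase for the methoxy member, 10.1 kcal/mol, is lower than that for the methyl member, 14.0 kcal/mol. The blind forecast of 3.0 kcal/mol for the gap by which the methoxy member would lie below the other, both barriers taken in electronic energy above the separated molecules at ωB97M-V/def2-TZVP//B3LYP-D3(BJ)/def2-SVP in the gas phase, came out 0.9 kcal/mol too small, which counts as a hit. Stated from one member to the other, the barrier in electronic energy above the separated molecules at ωB97M-V/def2-TZVP//B3LYP-D3(BJ)/def2-SVP in the gas phase of the methoxy member lies 3.9 kcal/mol below that of the methyl member.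

What has to be known about the transition states? How long each new bond is, and where charge sits. One convention comes first: by bond order is meant the Wiberg bond order in the IAO basis, by charge the IAO charge, at B3LYP-D3(BJ)/def2-SVP.

The group stands on C1. The bond to ask about next is N4-C1. N4-C1 at the transition state of the methoxy member, 2.54 Å, is longer than that bond at the transition state of the methyl member, 2.45 Å. And C6-C3, the other new bond? C6-C3 at the transition state of the methyl member, 2.15 Å, and that bond at the transition state of the methoxy member, 2.16 Å, are about the same. How do the two bonds stand within the methoxy member? At the transition state of the methoxy member, C6-C3 is further along than N4-C1. And on the path as a whole, the transition state is early in both members.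

Where does the step end? The reaction energy in electronic energy between the separate, relaxed molecules of the two sides at ωB97M-V/def2-TZVP//B3LYP-D3(BJ)/def2-SVP in the gas phase for the methoxy member, -70.4 kcal/mol, is lower than that for the methyl member, -62.7 kcal/mol.

Now the reacting atoms, one at a time. Start with the atom bearing the group: the charge on C1 at the transition state of the methyl member, 0.03 e, is more negative than that at the transition state of the methoxy member, 0.21 e. Its partner in the new bond comes next: the charge on N4 at the transition state of the methyl member, -0.35 e, is more positive than that at the transition state of the methoxy member, -0.39 e. That leaves the terminal carbon of the alkyne: the charge on C3 at the transition state of the methyl member, -0.27 e, is more positive than that at the transition state of the methoxy member, -0.33 e.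

Does the charge on C3 go along with the barrier in this pair?

In this pair the lower barrier in electronic energy above the separated molecules at ωB97M-V/def2-TZVP//B3LYP-D3(BJ)/def2-SVP in the gas phase goes with the more negative charge on C3 at the transition state.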